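Look at what sits on the reacting atoms in `O=[C:2]=[N:1]C(O)O.C=[CH2:6]>>C=[CH:6][C:2](=O)[NH:1]C(O)O`: N1 bears a carbon with two hydroxyl groups, C2 bears an oxygen, and C6 bears H6 and one further hydrogen. What changes in this step is this: a carbon-carbon bond forms, a hydrogen-nitrogen bond forms, a carbon-hydrogen bond breaks and a carbon-nitrogen double bond becomes a single bond; the class of this step holds steps that start from two molecules, taken from a public data set and computed anew, that share one pattern of such changes with it. The class takes in which changing bonds share an atom and leaves out all else in a structure; in size the members go up to 10 non-hydrogen atoms.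

What are the two molecules? On the left you have an isocyanate, with N1 doubly bonded to C2 and C2 doubly bonded to its oxygen. Beside it stands ethene, and C6 is one of its two carbons. Which atoms meet? C6 attaches to C2, and the new bond C2-C6 forms. And where does H6 go? It comes off C6, so C6-H6 breaks, and it ends up on N1, where the new bond N1-H6 forms. N1-C2 drops to a single bond. At the saddle point, N1, C2, C6 and H6 form a ring of four atoms. What is new in the product? You now have an amide: C2 bears a vinyl group, attached through C6, and N1 bears the former H6 beside the carbon with the two hydroxyl groups.

On geometries from B3LYP-D3(BJ)/def2-SVP throughout: electronic energies in the gas phase, with barriers from the separated molecules. The barrier of this step: 59.9 kcal/mol at B3LYP/def2-SVP; 55.8 kcal/mol at B3LYP-D3(BJ)/def2-SVP; the move, -4.1 kcal/mol. The 76 steps of its class computed alike show -4.4 kcal/mol in the median for that change, eight of ten between -6.0 kcal/mol and -3.3 kcal/mol: this step lies inside that span. For a next step of this class computed alike, add the class's median to its barrier at B3LYP/def2-SVP and allow 1.6 kcal/mol either way for the barrier at B3LYP-D3(BJ)/def2-SVP: it held in eight of ten or more of these steps. With nothing added this step's barriers at B3LYP/def2-SVP and at B3LYP-D3(BJ)/def2-SVP lie 4.1 kcal/mol apart; once the median is added the distance is 0.3 kcal/mol (the sum: 55.5 kcal/mol): within the allowance. The 76 steps counted include this step.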